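`O[C:1](CC[CH2:4][NH:7][NH2:5])=[O:6]`

Start with the bonds. C4-C1 forms and O6-H5 forms. C4-N7 breaks and N5-H5 breaks. That is my list of makes and breaks.

Now I read it off the structures. The reactant is `O[C:1](CC[CH2:4][NH:7][NH2:5])=[O:6]`. A chain of carbons runs from the acid carbon C1 out to the methylene C4, and C4 carries the hydrazine unit through N7. N5 is the outer nitrogen and holds H5. O6 is the carbonyl oxygen on C1.

I walk through the change. C4 is cut from N7 and joined to C1, so a ring of four carbons closes in the product `O[C:1]1([OH:6])CC[CH2:4]1`. H5 moves from the outer nitrogen to the carbonyl oxygen. C1-O6 drops to a single bond, and C1 ends up with two hydroxyl groups. N7-N5 rises to a double bond, and the nitrogen fragment departs as `[H]/[N:5]=[N:7]/[H]`.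

At the saddle point the reacting atoms form a ring of six: C1, O6, H5, N5, N7, C4. I check the count by going round once. Six it is.

The saddle point and the minima on both sides were optimised at B3LYP-D3(BJ)/def2-SVP. The other levels are single points on those geometries.

What is open? How high is the barrier of this step? How does the number differ when I change the level? What does the step cost from end to end?

I fix the convention: what follows is electronic energy at B3LYP-D3(BJ)/def2-SVP in the gas phase wherever nothing else is named, with each barrier counted from the minimum at the reactant end of the path.

Shifts come ahead of absolute values. I take M06-2X to begin with: going from B3LYP-D3(BJ)/def2-SVP to M06-2X/def2-TZVP//B3LYP-D3(BJ)/def2-SVP, in electronic energy in the gas phase, raises the barrier, counted from the minimum at the reactant end of the path, by 9.8 kcal/mol. Then the other single-point level: going from B3LYP-D3(BJ)/def2-SVP to ωB97M-V/def2-TZVP//B3LYP-D3(BJ)/def2-SVP, in electronic energy in the gas phase, raises the barrier, counted from the minimum at the reactant end of the path, by 9.4 kcal/mol.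

Now the barriers themselves, same order: with the saddle point and the minima on both sides kept as optimised at B3LYP-D3(BJ)/def2-SVP, the barrier in electronic energy above the minimum at the reactant end of the path in the gas phase comes to 86.3 kcal/mol at B3LYP-D3(BJ)/def2-SVP, 96.0 kcal/mol at M06-2X/def2-TZVP and 95.7 kcal/mol at ωB97M-V/def2-TZVP.

The reaction energies remain. For the geometry's own level the calculation finds a reaction energy in electronic energy between the minima at the two ends of the path at B3LYP-D3(BJ)/def2-SVP in the gas phase that comes to 41.5 kcal/mol. Next I note a reaction energy in electronic energy between the minima at the two ends of the path at M06-2X/def2-TZVP//B3LYP-D3(BJ)/def2-SVP in the gas phase that comes to 40.7 kcal/mol. The third entry is a reaction energy in electronic energy between the minima at the two ends of the path at ωB97M-V/def2-TZVP//B3LYP-D3(BJ)/def2-SVP in the gas phase that comes to 39.2 kcal/mol.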